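In `C[C:5](=[CH2:4])[C:1](C)=[CH2:2].C1CC1[C:3](C1CC1)=[S:8]>>C[C:5]1=[C:1](C)[CH2:2][S:8][C:3](C2CC2)(C2CC2)[CH2:4]1`, a methyl group sits on each inner carbon of the diene, C5 and C1, and these two carbons stand next to the reacting termini C4 and C2, which are methylene ends; on the other molecule, the reacting carbon C3 carries two cyclopropyl groups and a double bond to S8. The step drawn here, read from left to right, is a hetero-Diels-Alder reaction of a diene with a thiocarbonyl compound. The left side has two molecules. The diene `[CH2:4]=[C:5](C)[C:1](=[CH2:2])C` is a chain of four carbons, C4, C5, C1 and C2, with double bonds at C4-C5 and C1-C2 and a single bond at C5-C1. Its partner `[S:8]=[C:3](C1CC1)C1CC1` is the thiocarbonyl compound, with sulfur S8 bound to C3 alone. The right side has one molecule, `C[C:1]1=[C:5](C)[CH2:4][C:3](C2CC2)(C2CC2)[S:8][CH2:2]1`, a six-membered ring of five carbons and one sulfur. Two bonds are new: C4-C3 joins one methylene end to the thiocarbonyl carbon, and C2-S8 joins the other methylene end to sulfur. No pair of atoms comes apart: C4-C5, C1-C2 and C3-S8 each drops to a single bond, and C5-C1 rises to a double bond. On the right side, C3 is bound to S8, C4 and both cyclopropyl groups. Both levels are run on one set of geometries, from B3LYP-D3(BJ)/def2-SVP; by reaction energy is meant the difference between the separate, relaxed molecules of the two sides; the comparison is of electronic energies in the gas phase. This step's reaction energy reads -28.2 kcal/mol at M06-2X/def2-TZVP and -31.5 kcal/mol at ωB97M-V/def2-TZVP; that is a shift of -3.3 kcal/mol. In this class, with 160 steps counted, the median shift is -2.8 kcal/mol, with eight of ten between -4.3 kcal/mol and -1.4 kcal/mol; this step, one of those counted, lies inside that span. Given a further step of the class, its reaction energy at M06-2X/def2-TZVP less 2.8 kcal/mol stands for the one at ωB97M-V/def2-TZVP, with a margin of 1.5 kcal/mol, that span's farthest reach from its median; it is the shift's spread that the margin measures: how near either level comes to the true value is another matter; 1.5 kcal/mol of margin on a median of 2.8 kcal/mol is more than half: what carries to a further step is the direction of the shift more than its size. On this step: -28.2 kcal/mol less 2.8 kcal/mol gives -31.0 kcal/mol, where ωB97M-V/def2-TZVP gives -31.5 kcal/mol; the difference, 0.5 kcal/mol, is inside the margin; if the 2.8 kcal/mol is left out, the gap comes to 3.3 kcal/mol.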